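The 2-pyridyl member: `C=C[N:4]=[N+:9]=[N-:5].c1ccc(C[C:2]#[CH:3])nc1>>C=C[n:4]1[n:9][n:5][cH:3][c:2]1Cc1ccccn1`

The (methoxycarbonyl)methyl member: `C=C[N:4]=[N+:9]=[N-:5].COC(=O)CC[C:2]#[CH:3]>>C=C[n:4]1[n:9][n:5][cH:3][c:2]1CCC(=O)OC`

The two reactions shown share their class: either one, taken from left to right as drawn, is a 1,3-dipolar cycloaddition of an azide to an alkyne.

Same in both: the left-hand side holds the vinyl azide, with the vinyl group on N4 and the chain running N4, N9, N5, plus a terminal alkyne whose C3 carries hydrogen and whose C2 carries the side chain. The right-hand side of each reaction is one molecule, a triazole: a five-membered ring of three nitrogens and two carbons, with the vinyl group on a ring nitrogen and the side chain on the neighbouring ring carbon. New on the right: N4-C2 and N5-C3, the two bonds that close the ring. No pair of bonded atoms comes apart in the drawing. N9-N5, drawn double on the left, and C2-C3, drawn triple there, are both ring bonds on the right.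

The changed group: a methylene on C2 carries a 2-pyridyl ring in the 2-pyridyl member and a (methoxycarbonyl)methyl group in the (methoxycarbonyl)methyl member. On the left-hand side the group sits one carbon away from C2, with that methylene between them. On the right-hand side it has the same place, one carbon away from the ring carbon C2.

The structures of reactants and products were optimised once, at B3LYP-D3(BJ)/def2-SVP, and their harmonic frequencies come from that level too; a reaction energy is, for both members, the difference between the separate, relaxed molecules of the two sides, left-hand side subtracted from right-hand side; what is compared throughout is the reaction energy at B3LYP-D3(BJ)/def2-SVP in the gas phase; which member has the lower, that is the more negative, reaction energy is said only for differences above 1.0 kcal/mol; each free energy is that of ideal gases at 1 atm and 298.15 K; two molecules end as one in both reactions: translation and rotation are given up for vibration, a loss of entropy that the free energy counts and the electronic energy does not.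

Taken in electronic energy, the reaction energy is -73.5 kcal/mol in the 2-pyridyl member's case and -72.8 kcal/mol in the (methoxycarbonyl)methyl member's, 0.7 kcal/mol from each other: no lower member is named.

The 2-pyridyl member's reaction energy in free energy amounts to -55.0 kcal/mol, the (methoxycarbonyl)methyl member's to -53.8 kcal/mol; the difference comes to 1.2 kcal/mol, and the lower value belongs to the 2-pyridyl member.

The difference, the (methoxycarbonyl)methyl member's reaction energy less the 2-pyridyl member's, is what a formal exchange would cost or give: the (methoxycarbonyl)methyl member's reaction forwards together with the 2-pyridyl member's backwards.

Between electronic energy and free energy the shifts in reaction energy are +18.5 kcal/mol for the 2-pyridyl member, +19.0 kcal/mol for the (methoxycarbonyl)methyl member: the difference goes from +0.7 kcal/mol to +1.2 kcal/mol, a change of 0.5 kcal/mol.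

For this class the count runs over 420 pairs, which draw on 327 reactions: the median sizes are 18.2 kcal/mol for the shift of a reaction energy and 0.4 kcal/mol for the change of a difference; in eight pairs out of ten the change stays at 0.8 kcal/mol or less; of 264 pairs with a lower member in electronic energy, that member is still the lower in free energy in 225, the other one in none, and the call is too close in 39; this pair is one of the pairs counted for the class.

In the case of one more pair from this class, the difference in free energy can be put equal to the one in electronic energy, a rule that is off by 0.8 kcal/mol or less eight times out of ten; the ranking is kept in 225 of 264 ranked pairs; one reaction energy alone shifts by 18.2 kcal/mol in the median, at least double the 0.4 kcal/mol of a difference; the counts compare one setting with the other and give no verdict on the harmonic treatment.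

The rule, applied to this pair, misses by 0.5 kcal/mol, within the 0.8 kcal/mol allowed; in electronic energy no lower member can be named, while in free energy the 2-pyridyl member lies lower.

How often such an estimate holds was counted on some computed cases of the class; for further cases it may hold less often.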